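In `CC(=O)[C:6](C)=[N+:7]=[N-:8].C1CC[C:4](=[S:5])C1>>CC(=O)[C@:6]1(C)[N:7]=[N:8][C:4]2(CCCC2)[S:5]1` two bonds have to be made, C6-S5 and N8-C4. In the same step C6-N7 drops to a single bond and S5-C4 drops to a single bond. C6 carries a methyl group and an acetyl group, and C4 belongs to a carbon ring of five atoms. N7 and N8 stay bonded to each other, and the new ring contains C6, N7, N8, C4 and S5, with C4 shared between the two rings. The step drawn here, read from left to right, is a 1,3-dipolar cycloaddition of a diazo compound to a thiocarbonyl group. At the transition state the reacting atoms form a ring of five atoms, and its shape is s-cis: the oxygen of the carbonyl group on C6 lies on the same side of its bond to C6 as the double bond C6-N7.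

How high is the saddle point between these structures? In which kind of energy, and counted from where? To begin with the convention, unless something else is named, an energy here is an electronic energy at ωB97M-V/def2-TZVP on geometries from B3LYP-D3(BJ)/def2-SVP in the gas phase and a barrier is counted from the separated molecules. On that footing the calculation gives an 8.9 kcal/mol barrier above the separated molecules, in electronic energy at ωB97M-V/def2-TZVP//B3LYP-D3(BJ)/def2-SVP in the gas phase. With the zero-point term, the same saddle point carries a 10.2 kcal/mol barrier above the separated molecules, in electronic energy with zero-point energy at ωB97M-V/def2-TZVP//B3LYP-D3(BJ)/def2-SVP in the gas phase. The next kind of energy gives a 9.6 kcal/mol barrier above the separated molecules, in enthalpy at ωB97M-V/def2-TZVP//B3LYP-D3(BJ)/def2-SVP in the gas phase. The step to free energy brings a 23.6 kcal/mol barrier above the separated molecules, in free energy (harmonic, 1 atm) at ωB97M-V/def2-TZVP//B3LYP-D3(BJ)/def2-SVP in the gas phase. Treating the low modes differently gives a 24.0 kcal/mol barrier above the separated molecules, in free energy (low modes after Grimme, 1 atm) at ωB97M-V/def2-TZVP//B3LYP-D3(BJ)/def2-SVP in the gas phase.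

The standard state of a dissolved species is the fixed reference concentration at which its free energy is quoted. Referred to that state, the saddle point carries a 21.8 kcal/mol barrier above the separated molecules, in free energy (harmonic, 1 M) at ωB97M-V/def2-TZVP//B3LYP-D3(BJ)/def2-SVP in the gas phase. With the other treatment of the low modes it carries a 22.1 kcal/mol barrier above the separated molecules, in free energy (low modes after Grimme, 1 M) at ωB97M-V/def2-TZVP//B3LYP-D3(BJ)/def2-SVP in the gas phase.

All of these count from the separated molecules. The minimum at the reactant end of the path is a starting point of its own, the complex of the two partners. Counted from there, the saddle point stands at a 16.2 kcal/mol barrier above the complex of the two partners, in electronic energy at ωB97M-V/def2-TZVP//B3LYP-D3(BJ)/def2-SVP in the gas phase. The corresponding free-energy count is a 17.9 kcal/mol barrier above the complex of the two partners, in free energy (low modes after Grimme, 1 M) at ωB97M-V/def2-TZVP//B3LYP-D3(BJ)/def2-SVP in the gas phase. As for the distance between the two zeros, counted from the complex of the two partners the barrier in electronic energy at B3LYP-D3(BJ)/def2-SVP in the gas phase is 9.8 kcal/mol higher than counted from the separated molecules. The depth of the complex is no sharp number here: in a double-zeta basis close partners borrow each other's basis functions, and that lowers both the complex and the transition state by a few kcal/mol against the separated molecules.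

Where does the step lead? The path has a -10.9 kcal/mol reaction energy between the minima at the two ends of the path, in electronic energy at B3LYP-D3(BJ)/def2-SVP in the gas phase. The path also has a -19.9 kcal/mol reaction energy between the minima at the two ends of the path, in electronic energy at ωB97M-V/def2-TZVP//B3LYP-D3(BJ)/def2-SVP in the gas phase.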